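`C[C@:4]1(c2ccccn2)[CH2:3][C:5](=O)[O:1]1`

C4 carries a methyl group and a pyridyl group, the latter bound through the ring carbon next to nitrogen. C3 is a methylene group between C4 and C5. C5 is a carbonyl carbon, and it is bonded to O1, which closes back onto C4. The reactant `C[C@:4]1(c2ccccn2)[CH2:3][C:5](=O)[O:1]1` is a four-membered lactone.

What must change? C3-C5 breaks and C4-O1 breaks. C3-C4 rises to a double bond, and O1-C5 rises to a double bond. The products are the alkene `C=C(C)c1ccccn1` and carbon dioxide `O=C=O`.

What should the structures lead one to expect? The forecaster reasoned that C4-O1 would break well ahead of C3-C5. It expected positive charge at C4 to be eased by the pyridyl and methyl groups, and it expected the departing oxygens to carry the negative charge. The forecaster concluded that the barrier would lie below that of an unsubstituted lactone. For the overall energy, the forecaster reasoned that opening the ring and forming carbon dioxide would outweigh the loss of two sigma bonds.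

How high is the barrier? Energies are given in electronic energy at ωB97M-V/def2-TZVP//B3LYP-D3(BJ)/def2-SVP in the gas phase, unless something else is named, and a barrier is counted from the reactant at its lowest located minimum. The calculation arrives at a 39.4 kcal/mol barrier in electronic energy above the reactant at its lowest located minimum at ωB97M-V/def2-TZVP//B3LYP-D3(BJ)/def2-SVP in the gas phase. On the height of this climb, the blind forecast of 31.0 kcal/mol for the barrier in electronic energy above the reactant at its lowest located minimum at ωB97M-V/def2-TZVP//B3LYP-D3(BJ)/def2-SVP in the gas phase was 8.4 kcal/mol too low.

What becomes of that number in other kinds of energy? Zero-point energy leaves a 37.0 kcal/mol barrier in electronic energy with zero-point energy above the reactant at its lowest located minimum at ωB97M-V/def2-TZVP//B3LYP-D3(BJ)/def2-SVP in the gas phase. Next comes a 37.4 kcal/mol barrier in enthalpy above the reactant at its lowest located minimum at ωB97M-V/def2-TZVP//B3LYP-D3(BJ)/def2-SVP in the gas phase.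

The free energy of activation is the difference in Gibbs free energy between the saddle point and the starting minimum, the quantity that enters the rate of a step. Here the computed value is a 36.4 kcal/mol barrier in free energy (harmonic, 1 atm) above the reactant at its lowest located minimum at ωB97M-V/def2-TZVP//B3LYP-D3(BJ)/def2-SVP in the gas phase. Going from electronic energy to free energy (harmonic, 1 atm) at B3LYP-D3(BJ)/def2-SVP in the gas phase lowers the barrier, counted from the reactant at its lowest located minimum, by 3.0 kcal/mol. The treatment of the low modes brings a 36.5 kcal/mol barrier in free energy (low modes after Grimme, 1 atm) above the reactant at its lowest located minimum at ωB97M-V/def2-TZVP//B3LYP-D3(BJ)/def2-SVP in the gas phase. The standard state comes last, with a 36.4 kcal/mol barrier in free energy (harmonic, 1 M) above the reactant at its lowest located minimum at ωB97M-V/def2-TZVP//B3LYP-D3(BJ)/def2-SVP in the gas phase. Its counterpart is a 36.5 kcal/mol barrier in free energy (low modes after Grimme, 1 M) above the reactant at its lowest located minimum at ωB97M-V/def2-TZVP//B3LYP-D3(BJ)/def2-SVP in the gas phase.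

From which point is the climb counted? The path itself starts in a minimum of its own. That count comes out as a 39.4 kcal/mol barrier in electronic energy above the minimum at the reactant end of the path at ωB97M-V/def2-TZVP//B3LYP-D3(BJ)/def2-SVP in the gas phase.

What of the two sides as separate molecules? The calculation places them at a reaction energy of -6.0 kcal/mol in electronic energy between the separate, relaxed molecules of the two sides at ωB97M-V/def2-TZVP//B3LYP-D3(BJ)/def2-SVP in the gas phase. The blind forecast of -18.0 kcal/mol for the reaction energy in electronic energy between the separate, relaxed molecules of the two sides at ωB97M-V/def2-TZVP//B3LYP-D3(BJ)/def2-SVP in the gas phase was 12.0 kcal/mol too low.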